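The bond to be made in `CC(=O)OC[C:2]#[N+:4][N-:3][C:9](C)=[O:6]>>CC(=O)OC[c:2]1[o:6][c:9](C)[n:3][n:4]1` is C2-O6. The step drawn here, read from left to right, is a ring closure of an N-acyl nitrile imine to a 1,3,4-oxadiazole. No bond breaks as drawn, and C2-N4, N3-C9 and C9-O6 are the bonds that are redrawn. The reactant is an open chain. C9 is the carbonyl carbon of an acetyl group, with O6 as its oxygen and a methyl group as its other substituent, and it is bonded to N3. N3 carries the formal negative charge and is bonded to N4, which carries the formal positive charge. N4 is joined by a triple bond to C2, and C2 bears a methylene group whose oxygen belongs to an acetate ester. The new C2-O6 bond links the carbonyl oxygen to the nitrile imine carbon. C9-O6 drops to a single bond, N3-C9 rises to a double bond, and C2-N4 drops to a double bond. The product is a neutral five-membered ring of C2, O6, C9, N3 and N4. Every barrier here is an electronic energy at B3LYP-D3(BJ)/def2-SVP; nothing was optimised in a solvent model: the gas-phase geometries are kept, and the energy in such a model is computed on them as they are; barriers are heights above the reactant at its lowest located minimum. For this step the calculation gives a barrier of 6.2 kcal/mol in the gas phase and of 6.6 kcal/mol in a conductor-like polarizable continuum model of toluene; the shift with the change of medium is +0.4 kcal/mol. Across the 134 steps counted in this class, eight of ten shifts lie from +0.3 kcal/mol to +1.0 kcal/mol, around a median of +0.8 kcal/mol; this step belongs to those counted and lies within that span. For a further step that belongs to this class, to get the barrier in the conductor-like model of toluene, add 0.8 kcal/mol to the one in the gas phase; the margin on that is 0.5 kcal/mol, the farthest that the span runs from its median; no error of a continuum model is in that margin, only the spread of the shift; with 0.5 kcal/mol of margin on 0.8 kcal/mol, eight cases of ten share the sign of the shift, while its size runs from +0.3 kcal/mol to +1.0 kcal/mol. Carried out on this step, the rule gives 6.2 kcal/mol plus 0.8 kcal/mol, that is 7.0 kcal/mol; computed in the conductor-like model of toluene, the barrier is 6.6 kcal/mol; the gap, 0.4 kcal/mol, lies inside the margin; the barrier in the gas phase, left as it is, lies just as far from the value computed in the conductor-like model of toluene, 0.4 kcal/mol.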